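`O=[C:5]=[C:6](Cl)Cl.CCC[C:3]#[C:7]C(F)(F)F`

C6-C7 and C5-C3 are the bonds that have to be made, and the drawing has no bond that has to be broken outright. The reaction as drawn is `O=[C:5]=[C:6](Cl)Cl.CCC[C:3]#[C:7]C(F)(F)F>>CCC[C:3]1=[C:7](C(F)(F)F)[C:6](Cl)(Cl)[C:5]1=O`.

The step drawn here, read from left to right, is a [2+2] cycloaddition of a ketene with an alkyne to a cyclobutenone.

What are the two molecules? One is dichloroketene, `O=[C:5]=[C:6](Cl)Cl`: C5 carries the oxygen atom and is doubly bonded to C6, and C6 carries two chlorine atoms. The other is `CCC[C:3]#[C:7]C(F)(F)F`: C3 and C7 are joined by a triple bond, with a propyl chain on C3 and a trifluoromethyl group on C7.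

Which end of the ketene bonds to which end of the alkyne? C6 bonds to C7, and C5 bonds to C3. The carbon with the two chlorine atoms thereby stands next to the carbon with the trifluoromethyl group, and the carbon with the oxygen atom stands next to the carbon with the propyl chain.

What becomes of the bonds already there? C6-C5 drops to a single bond. C3-C7 drops from a triple bond to a double bond.

What is new in the product, `CCC[C:3]1=[C:7](C(F)(F)F)[C:6](Cl)(Cl)[C:5]1=O`? It holds a four-membered ring of carbon atoms, closed by the two new bonds, and C5 is now a ring ketone carbon.

The two barriers told here count from the separated molecules; in this class two molecules meet at the saddle point; all at B3LYP-D3(BJ)/def2-SVP, geometries and harmonic frequencies too, as ideal gases at 298.15 K and 1 atm each. Zero-point energy, thermal enthalpy and entropy all change on the way up; the first two changes, and minus the temperature times the third, make the electronic barrier a free energy of activation. This step's barrier: 14.8 kcal/mol in electronic energy, 27.8 kcal/mol in free energy; the correction is +13.0 kcal/mol. Taken alone the entropy term amounts to +13.3 kcal/mol; joining two freely moving molecules into one unit at the saddle point trades translation and rotation for vibration.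

The median of the corrections over 102 counted steps of this class is +12.4 kcal/mol; between +10.4 kcal/mol and +14.0 kcal/mol lie four of five; the step told here lies inside that range. The electronic barrier of a further step, raised by 12.4 kcal/mol, estimates the barrier in free energy; the margin, 2.0 kcal/mol, was enough for at least four in five counted steps. Tried on this step: 14.8 kcal/mol and 12.4 kcal/mol add up to 27.2 kcal/mol; the calculation gives 27.8 kcal/mol: 0.6 kcal/mol off, inside the margin.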